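`CC[C:6]1=[CH:7][O:5][C:8]1(C)C`

O5-C8, O5-C7, C6-C8 and C7-C6 are bonds to be made and broken, and their labels stand in `CC[C:6]1=[CH:7][O:5][C:8]1(C)C>>CC[C:6]([CH:7]=[O:5])=[C:8](C)C`. The step drawn here, read from left to right, is a four-electron ring opening of a 2H-oxete. The molecule on the left is a four-membered ring of three carbons and one oxygen. In it O5 is singly bonded to C7 and to C8, and C6 and C7 share the ring's double bond. The molecule on the right is an open chain, an aldehyde with its carbonyl carbon joined to a carbon-carbon double bond. O5-C8 breaks, which opens the ring. O5-C7 rises to a double bond, the carbonyl group of the aldehyde. C6-C8 rises to a double bond, and C7-C6 drops to a single bond. C8 carries two methyl groups, C6 carries an ethyl group, and C7 carries one hydrogen. For both reaction energies the reactant side's energy is taken off the product side's: a difference between the reactant and the product, each at its lowest located minimum; the class is one in which one molecule becomes another; geometries, harmonic frequencies and energies are all computed at B3LYP-D3(BJ)/def2-SVP in the gas phase; each species counts as an ideal gas at 1 atm, 298.15 K. A correction of -1.5 kcal/mol leads from this step's reaction energy of -23.0 kcal/mol in electronic energy to -24.5 kcal/mol in free energy. By itself the entropy term is -1.4 kcal/mol: no molecule is gained or lost, so little free motion is traded for vibration or back; beside the entropy term stands -0.1 kcal/mol of zero-point energy and thermal enthalpy. For the 14,077 computed steps of whatever class in which one molecule becomes another, the largest with 26 non-hydrogen atoms, the corrections have their median at 0.0 kcal/mol; -1.7 kcal/mol to +2.8 kcal/mol holds four in five; where no class is known, nothing is added to the electronic reaction energy; keep a margin of 2.8 kcal/mol. Among 319 counted steps of this class the median correction is -1.3 kcal/mol; -2.0 kcal/mol to -0.7 kcal/mol holds four in five; this step's own correction lies inside that range. For a further step of the class: take 1.3 kcal/mol off its electronic reaction energy to obtain the one in free energy; margin 0.7 kcal/mol (how far that range reaches from its median); neither margin says how accurate a reaction energy is at this level: each measures the spread of the correction. This step by the coarser rule: -23.0 kcal/mol unchanged, against -24.5 kcal/mol from the calculation, a gap of 1.5 kcal/mol, inside that rule's margin of 2.8 kcal/mol. With the class known, -23.0 kcal/mol less 1.3 kcal/mol comes to -24.3 kcal/mol, which leaves 0.2 kcal/mol to the computed -24.5 kcal/mol, inside the class's margin of 0.7 kcal/mol; on this step the class's rule is the closer of the two.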